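`Clc1ccc(/[CH:4]=[S+:2]/[O-:3])cc1.N#CC[C:5]#[CH:9]>>N#CC[C:5]1=[CH:9][O:3][S:2][C@@H:4]1c1ccc(Cl)cc1`

`Clc1ccc(/[CH:4]=[S+:2]/[O-:3])cc1.FC(F)(F)[C:5]#[CH:9]>>FC(F)(F)[C:5]1=[CH:9][O:3][S:2][C@@H:4]1c1ccc(Cl)cc1`

The two reactions shown share their class: either one, taken from left to right as drawn, is a 1,3-dipolar cycloaddition of a sulfine (a thiocarbonyl oxide) to an alkyne.

The cyanomethyl member and the trifluoromethyl member take the same sulfine on the left-hand side: S2 carries O3 and is doubly bonded to C4, and C4 bears a hydrogen and a para-chlorophenyl ring. Its partner on the left-hand side is a terminal alkyne, with C5 triple-bonded to C9 and a hydrogen on C9. Each left-hand side is two separate molecules, and each right-hand side is one molecule, built on a five-membered ring of C4, S2, O3, C9 and C5. Two bonds form, the same two in both members: C4-C5 and O3-C9. Every pair of atoms bonded on the left-hand side is still bonded on the right-hand side. C4-S2 drops to a single bond, and C5-C9, a triple bond on the left-hand side, is a double bond on the right-hand side. The formal charges on S2 and O3 are gone on the right-hand side.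

The one group that is changed stands on C5. In the cyanomethyl member it is a methylene carbon carrying a cyano group; in the trifluoromethyl member it is a carbon carrying three fluorines. On both sides of both reactions that group is attached directly to C5, an atom whose bonds change, and it is one atom away from C9 on the left-hand side and from C4 and C9 on the right-hand side.

For both members the reaction energy is taken between the separate, relaxed molecules of the two sides, right-hand side less left-hand side; which member has the lower, that is the more negative, reaction energy is said only for differences above 1.0 kcal/mol; what is compared throughout is the reaction energy at B3LYP-D3(BJ)/def2-SVP in the gas phase; the structures of reactants and products were optimised once, at B3LYP-D3(BJ)/def2-SVP, and their harmonic frequencies come from that level too; the conditions behind a free energy are an ideal gas at 1 atm for each molecule, and 298.15 K; a product that is one molecule has less free motion than the two reactants had, and only the free energy counts that loss of entropy.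

In electronic energy the reaction energy of the cyanomethyl member is -65.4 kcal/mol and that of the trifluoromethyl member -70.0 kcal/mol; the difference comes to 4.6 kcal/mol, and the lower value belongs to the trifluoromethyl member.

For the reaction energy in free energy the calculation returns -47.7 kcal/mol for the cyanomethyl member and -53.2 kcal/mol for the trifluoromethyl member; the difference comes to 5.5 kcal/mol, and the lower value belongs to the trifluoromethyl member.

Run the trifluoromethyl member's reaction forwards and the cyanomethyl member's backwards, on paper: the energy of that exchange is the trifluoromethyl member's reaction energy less the cyanomethyl member's.

The shifts from electronic energy to free energy are +17.7 kcal/mol (the cyanomethyl member) and +16.8 kcal/mol (the trifluoromethyl member); with its sign, the difference is -4.6 kcal/mol before and -5.5 kcal/mol after the change, 0.9 kcal/mol apart.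

For this class the count runs over 566 pairs, which draw on 461 reactions: the median shift of a reaction energy is 17.2 kcal/mol in size, the median change of a difference 0.6 kcal/mol; eight in ten differences change by 1.0 kcal/mol or less; ranking is possible in electronic energy for 435 pairs: in free energy the ranking comes out the same in 403, opposite in none, too close to call in 32; this pair was itself counted.

In the case of one more pair from this class, carry the difference in electronic energy over unchanged; eight times out of ten the difference in free energy lies within 1.0 kcal/mol of that; the ranking is kept in 403 of 435 ranked pairs; the 0.6 kcal/mol of a difference compares with 17.2 kcal/mol for a reaction energy on its own: at least double; the accuracy of the harmonic treatment is not what these counts test.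

This pair's own difference changes by 0.9 kcal/mol between the two settings, within the rule's 1.0 kcal/mol; the trifluoromethyl member stays the lower member, in electronic energy and in free energy.

How often such an estimate holds was counted on some computed cases of the class; for further cases it may hold less often.

The def2-SVP basis is too small for the bonds of oxidised sulfur. B3LYP-D3(BJ)/def2-SVP puts the electronic reaction energies too low: on the same geometries ωB97M-V/def2-TZVP gives -55.4 kcal/mol for the cyanomethyl member and -59.5 kcal/mol for the trifluoromethyl member.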